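`[RhH2+:3]<-1<-2(<-[P:5](c3c(cccc3)[P:2]2(C)C)(C)C)(<-[CH2:6]=[CH:4]1C[C@@H](C1CCCCC1)Nc1c(ccc(c1)C)C)<-[OH]C`

Both sides of the step keep the chelate through P2 and P5 on its benzene ring, the methanol oxygen on Rh3, the other hydrogen on Rh3, and the side chain. That chain leaves C4 through a methylene carbon and reaches a stereocentre bearing a cyclohexyl ring and a nitrogen, and the nitrogen carries a benzene ring with methyl groups. The step reads `[RhH2+:3]<-1<-2(<-[P:5](c3c(cccc3)[P:2]2(C)C)(C)C)(<-[CH2:6]=[CH:4]1C[C@@H](C1CCCCC1)Nc1c(ccc(c1)C)C)<-[OH]C>>[RhH+:3]<-1(<-[P:2](C)(C)c2c([P:5]1(C)C)cccc2)([C@@H:4]([CH3:6])C[C@H](Nc1cc(C)ccc1C)C1CCCCC1)<-[OH]C`. Arrows mark atoms through which ligands lend electrons to the metal, and arrows from neighbouring carbons stand together for one side-on hold. In the starting complex Rh3 carries bis(dimethylphosphino)benzene and methanol. Beside them sit H3, a further hydrogen and the alkene C4-C6. In the end form, C4 carries Rh3 as an alkyl carbon and C6 is a methyl group. The change drawn is an insertion of an alkene into one rhodium-hydrogen bond of a cationic dihydride. The system is a singly charged cation, taken without a counterion. A neural network potential named OrbMol v2 produced both geometries and energies. The alkene starts lined up with the bond from Rh3 to H3, so no turn is in the barrier.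

A blind forecast was made from the structures, the kind of step and a remark on the starting form, with no number in hand. The forecaster took the metal for an electron-poor cationic centre, held by a compact, strongly donating chelate whose methyl groups added little crowding, with methanol as a weak spectator. It judged that moving H3 to the terminal carbon C6 left the metal on the internal carbon C4 as a somewhat hindered secondary alkyl, while the cyclohexyl and aryl-amino groups sat away on a flexible chain and could swing clear. It also reasoned that the cationic metal polarised the alkene, placing positive build-up on the internal carbon as the hydrogen travelled to the terminal end. The cyclic geometry of the moving atoms seemed tight but allowed, and the lost hold on the alkene looked offset by the growing carbon-hydrogen bond, which pointed to a small barrier and an early to middle saddle point. Some penalty was added for the secondary alkyl and the lost chain contacts. Rh3-H3 was judged to stretch only a little at the transition state, as the hydrogen stayed strongly held by the metal.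

OrbMol v2 approximates ωB97M-V/def2-TZVPD; a small network taught at that level on like steps corrected its electronic energies. Electronic energies contain no zero-point energy, while a hydrogen moves in this step. The measure is gas-phase electronic energy, from the starting minimum. The path crosses a saddle point 4.4 kcal/mol above the start. The path was traced from one starting conformer. One arrangement of the ligands was computed. On the barrier the forecaster named 6.0 kcal/mol, which is 1.6 kcal/mol too high. End minus start comes to -0.4 kcal/mol, and the two count as level.

C6-H3 forms while Rh3-H3 and Rh3-C6 turn into an agostic contact. Rh3-H3 measures 1.62 Å at the saddle, against 1.58 Å in the reactant form and 1.83 Å in the product form. On Rh3-H3 at the transition state the forecaster named 1.68 Å, which is 0.06 Å too long. Rh3-C6 is 2.24 Å in the transition state, against 2.27 Å in the reactant form and 2.31 Å in the product form. The saddle-point length of C6-H3 is left out, as the method fixes it less well. C6-H3 is 1.19 Å in the product form. At the end H3 and C6 are held by Rh3 in an agostic contact, which the drawing does not show. At the saddle point Rh3-C4 is 2.14 Å, in the product form 2.06 Å. Within the former alkene, C4-C6 moves from 1.37 Å through 1.42 Å at the saddle point to 1.49 Å. An angle follows the moving hydrogen: the angle C4-Rh3-H3 moves from about 100° in the reactant form to about 80° at the transition state and to 70° in the product form. On the chelate, at the transition state Rh3-P5 measures 2.32 Å; it is 2.37 Å in the reactant form and 2.23 Å in the product form, and Rh3-P2 is 2.25 Å in the reactant form, 2.30 Å at the saddle and 2.35 Å in the product form.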